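We start with the two molecules as drawn: `C/[N+:9]([O-:3])=[CH:5]/c1cccs1.C[C:1](CC#N)=[CH2:7]>>C[N:9]1[O:3][CH2:7][C@@:1](C)(CC#N)[C@@H:5]1c1cccs1`. On the left-hand partner, C5 carries a thienyl group and a hydrogen and is double-bonded to N9, which bears a methyl group and the negatively charged O3. On the alkene, C1 bears a methyl group and a cyanomethyl group, while C7 is a bare methylene end. The step drawn here, read from left to right, is a 1,3-dipolar cycloaddition of a nitrone to an alkene. Reading the labels, we see the new bonds C5-C1 and O3-C7 form, and C5-N9 and C1-C7 each drop to a single bond. The product is a five-membered ring with the thienyl group on C5 and the methyl and cyanomethyl groups on C1.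

How high should this climb be, judged from the structures alone? The forecaster reasoned that forming a quaternary carbon at C1 beside a tertiary carbon at C5 should raise the barrier above that of a simple terminal alkene. It reasoned that the thienyl group on C5 should stabilise the starting nitrone by conjugation and that this conjugation would be partly disrupted. The forecaster judged the cyanomethyl group only weakly activating, with the cyano group one carbon removed from the alkene. The forecaster expected a clearly exothermic reaction, since two single bonds would replace one pi bond in each partner. It expected the gain to be tempered by the closing of the five-membered ring, by the weak nitrogen-oxygen single bond and by the lost conjugation of the thienyl group.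

Now we turn to the calculation: what follows is electronic energy at ωB97M-V/def2-TZVP on geometries from B3LYP-D3(BJ)/def2-SVP in the gas phase wherever nothing else is named, with each barrier counted from the complex of the two partners. The calculation gives a barrier of 27.4 kcal/mol in electronic energy above the complex of the two partners at ωB97M-V/def2-TZVP//B3LYP-D3(BJ)/def2-SVP in the gas phase. The blind forecast of 16.5 kcal/mol for the barrier in electronic energy above the complex of the two partners at ωB97M-V/def2-TZVP//B3LYP-D3(BJ)/def2-SVP in the gas phase came out 10.9 kcal/mol too low.

Next we keep the geometries and change the method. The barrier in electronic energy above the complex of the two partners in the gas phase, always with the saddle point and the minima on both sides as optimised at B3LYP-D3(BJ)/def2-SVP, comes to 25.3 kcal/mol at B3LYP-D3(BJ)/def2-SVP, 28.3 kcal/mol at B3LYP/6-31G(d), 28.9 kcal/mol at M06-2X/def2-TZVP, 28.6 kcal/mol at ωB97X-D/6-311+G(d,p) and 27.4 kcal/mol at ωB97M-V/def2-TZVP. We write the shifts one under another. Set against B3LYP-D3(BJ)/def2-SVP, B3LYP/6-31G(d)//B3LYP-D3(BJ)/def2-SVP raises the barrier, counted from the complex of the two partners, by 3.0 kcal/mol, both in electronic energy in the gas phase. Next on the board, set against B3LYP-D3(BJ)/def2-SVP, M06-2X/def2-TZVP//B3LYP-D3(BJ)/def2-SVP raises the barrier, counted from the complex of the two partners, by 3.6 kcal/mol, both in electronic energy in the gas phase. The third entry goes beneath it: set against B3LYP-D3(BJ)/def2-SVP, ωB97X-D/6-311+G(d,p)//B3LYP-D3(BJ)/def2-SVP raises the barrier, counted from the complex of the two partners, by 3.3 kcal/mol, both in electronic energy in the gas phase.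

Last come the solvents, with two continuum models for each. Going from the gas phase to a conductor-like polarizable continuum model of acetonitrile at B3LYP-D3(BJ)/def2-SVP, in electronic energy, moves the barrier, counted from the complex of the two partners, by 0.7 kcal/mol, which counts as about the same, and going from the gas phase to the SMD (solvation model based on density) continuum model of acetonitrile at B3LYP-D3(BJ)/def2-SVP, in electronic energy, moves the barrier, counted from the complex of the two partners, by 0.5 kcal/mol, which counts as about the same. We repeat the pair with the other solvent. Going from the gas phase to a conductor-like polarizable continuum model of toluene at B3LYP-D3(BJ)/def2-SVP, in electronic energy, moves the barrier, counted from the complex of the two partners, by 0.4 kcal/mol, which counts as about the same, and going from the gas phase to the SMD (solvation model based on density) continuum model of toluene at B3LYP-D3(BJ)/def2-SVP, in electronic energy, moves the barrier, counted from the complex of the two partners, by 0.7 kcal/mol, which counts as about the same.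

Where does the step lead? We note a reaction energy in electronic energy between the minima at the two ends of the path at B3LYP-D3(BJ)/def2-SVP in the gas phase that comes to -8.1 kcal/mol. We also find a reaction energy in electronic energy between the minima at the two ends of the path at ωB97M-V/def2-TZVP//B3LYP-D3(BJ)/def2-SVP in the gas phase that comes to -15.9 kcal/mol. The blind forecast of -20.0 kcal/mol for the reaction energy in electronic energy between the minima at the two ends of the path at ωB97M-V/def2-TZVP//B3LYP-D3(BJ)/def2-SVP in the gas phase came out 4.1 kcal/mol too low.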